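`Clc1cccc([C:1]2=[CH:2][CH2:4][CH:11]=[CH:5][CH2:3]2)c1`

A chlorophenyl group, its chlorine meta to the ring junction, sits on C1 of the diene ring in `Clc1cccc([C:1]2=[CH:2][CH2:4][CH:11]=[CH:5][CH2:3]2)c1>>Clc1cccc(-[c:1]2[cH:2][cH:4][cH:11][cH:5][cH:3]2)c1.[H][H]`. As drawn, from left to right, this step is a loss of dihydrogen from a cyclohexa-1,4-diene to an arene.

What stands around the reacting atoms? The reactant has two six-membered rings, a benzene ring bearing the chlorine and the diene ring. Going round the diene ring, the atoms run C1, C2, C4, C11, C5, C3 and back to C1. The drawn double bonds are C2-C1 and C5-C11. C1 carries the chlorophenyl group and no hydrogen, while C2, C5 and C11 each carry one hydrogen and no other group.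

Where are the hydrogens that leave? C3 and C4 are the two methylene carbons of the diene ring, and each bears two hydrogens. H3 is one of the pair on C3, and H4 is one of the pair on C4. C3 is bonded to C1, the carbon with the chlorophenyl group, and to C5. C4 is bonded to C2 and C11. Each way round the ring from C3 to C4 passes through two further carbons.

Which bonds break and which form? Two bonds break, H4-C4 and C3-H3, and one forms, H4-H3, which gives dihydrogen.

What happens to the carbon framework? No carbon-carbon bond breaks or forms. C4-C2, C4-C11, C1-C3 and C3-C5, single as drawn in the reactant, each gain double-bond character. C2-C1 and C5-C11 drop to the order of the ring bonds of the arene.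

What is new in the product? The diene ring has become a second benzene ring, which makes the product a chlorobiphenyl, and C3 and C4 now bear one hydrogen each.

Counted from the reactant at its lowest located minimum; in this class one molecule passes through the saddle point; all at B3LYP-D3(BJ)/def2-SVP, geometries and harmonic frequencies too, as an ideal gas at 298.15 K and 1 atm. Added here are the changes in zero-point energy and thermal enthalpy and the entropy term, which is minus the temperature times the change in entropy. In electronic energy 46.3 kcal/mol, in free energy 42.4 kcal/mol: this reaction's correction comes to -3.9 kcal/mol. 74 reactions counted for the class: a median correction of -4.0 kcal/mol, four in five between -4.3 kcal/mol and -3.5 kcal/mol; here it lies inside that range. A margin of 0.5 kcal/mol around the electronic barrier less 4.0 kcal/mol took in at least four in five of these reactions: keep it for a further reaction. Here: 42.3 kcal/mol with the median correction, 42.4 kcal/mol by the calculation: 0.1 kcal/mol apart, inside the margin.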